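`C#C[C:4]#[C:7][C@H:9]1C[O:2]1`

Ring of four atoms to keep in mind: at the saddle point of this step the reacting atoms O2, C4, C7 and C9 form it, and the step as drawn is `C#C[C:4]#[C:7][C@H:9]1C[O:2]1>>C#C[C:4]1=[C:7]=[CH:9]C[O:2]1`. The steps classed with this one are steps that start from one molecule, taken from two public data sets and computed anew; they share one pattern of bonds with it: a carbon-oxygen bond forms, a carbon-oxygen bond breaks, a carbon-carbon single bond becomes a double bond and a carbon-carbon triple bond becomes a double bond. The class takes in which changing bonds share an atom and leaves out all else in a structure; in size the members go up to 8 non-hydrogen atoms.

The reactant is an epoxide carrying a diyne chain. Its three-membered ring is made of O2, C9 and an unlabelled methylene carbon. C9 is the stereocentre of the molecule and bears one hydrogen, the ring methylene, O2 and the chain. The chain starts at C7, which is triply bonded to C4, and C4 bears an ethynyl group. In the step, C4-O2 forms and C9-O2 breaks. C4-C7, a triple bond in the reactant, drops to a double bond, and C7-C9, a single bond there, rises to a double bond. What is new in the product is a five-membered ring of O2, C4, C7, C9 and the methylene carbon, with an allene inside it. C4 now bears O2 and the ethynyl group, C7 bears nothing beyond its two double bonds, and C9 bears one hydrogen and the methylene carbon, with no stereocentre drawn there.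

Both barriers count from the minimum at the reactant end of the path, at B3LYP-D3(BJ)/def2-SVP in the gas phase, with geometries and harmonic frequencies of that level; in this class one molecule passes through the saddle point. Zero-point energy is what a molecule's vibrations keep at absolute zero; a barrier takes in its change from starting point to saddle point. This step's barrier is 67.3 kcal/mol in electronic energy and 65.5 kcal/mol with zero-point energy: a correction of -1.8 kcal/mol. Among 33 steps of this class the correction runs from -2.1 kcal/mol to -1.5 kcal/mol in four cases of five, with -1.7 kcal/mol as its median; the step told here lies inside that range. An estimate for a further step of the class: its electronic barrier with 1.7 kcal/mol taken off, give or take 0.4 kcal/mol; at least four counted steps in five bear that out. What the median correction gives here, 65.6 kcal/mol, misses the computed 65.5 kcal/mol by 0.1 kcal/mol: inside the margin.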